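`O(c1c(cc([c:6]c1C)N(C[CH:5]=[CH2:2])C(C(O)=O)=O)C)c1ccc(c(c1)-c1ccc(cc1)C)O`

The two bonds I look at are C2-C6 and C2-C5, in this drawing: `O(c1c(cc([c:6]c1C)N(C[CH:5]=[CH2:2])C(C(O)=O)=O)C)c1ccc(c(c1)-c1ccc(cc1)C)O>>C(O)(=O)C(N1C[CH:5][CH2:2][c:6]2c(c(Oc3ccc(c(c3)-c3ccc(cc3)C)O)c(cc12)C)C)=O`. C2-C6 forms, and C2-C5 drops to a single bond. As drawn, no bond breaks.

Next I check what sits around those atoms. In the reactant, C6 is the ring carbon that carries the unpaired electron. One neighbour of C6 bears the nitrogen, and the other bears a methyl group. The nitrogen holds the allyl group, where C5 is the inner alkene carbon and C2 the terminal methylene. The same nitrogen also carries a two-carbon acyl chain that ends in a carboxylic acid. In the product, C5 carries the unpaired electron.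

The step is an attack of an aryl radical on an allyl group that closes a six-membered ring.

That leaves three questions for a chemist planning around this step. How close do C2 and C6 come at the saddle point? What does C2-C5 look like there? And what is the barrier?

The saddle point has C2-C6 of length 2.33 Å in the transition state, with C2-C5 measuring 1.35 Å in the transition structure. The reactant shows C2-C5 of length 1.32 Å at the start of the path. The product shows a C2-C5 length of 1.50 Å at the end of the path, alongside C2-C6 measuring 1.51 Å in the path's last minimum.

Now the energy. For this step, values are gas-phase electronic energy, measured from the path's first minimum. The source of the geometries and energies is OrbMol v2 (a neural network potential). The calculation puts the step at a barrier of 5.4 kcal/mol. The step as a whole carries a -36.9 kcal/mol reaction energy, from the first minimum to the last. One initial conformer stands behind the barrier. The potential approximates ωB97M-V/def2-TZVPD.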